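I look at `N/[C:2](O)=[CH:9]/[CH:10]=O>>N[CH:2](O)[CH:9]=[C:10]=O`, the first reaction, and take its named atoms one by one. C2 is an alkene carbon. It carries an amino group and a hydroxy group. C9 is the other alkene carbon, and it bears one hydrogen of its own. C10 is an aldehyde carbon joined to C9. It carries the carbonyl oxygen and H10. H10 is the aldehyde hydrogen. I read the chain as C2, C9, C10: three carbons in a row, with the alkene at one end and the carbonyl at the other.

Now the right side of the arrow. The former H10 sits on C2. C2 now bears four single bonds: to the amino nitrogen, the hydroxy oxygen, the former H10 and C9. C9 and C10 share a double bond, and C10 also has its double bond to oxygen. That end of the molecule is a ketene. I name the changes. C2-H10 forms. C10-H10 breaks. C10-C9 rises to a double bond. C2-C9 drops to a single bond. The hydrogen has crossed from one end of the three-carbon chain to the other, and the alkene has moved one place along the chain. The amino and hydroxy groups stay on C2. C9 keeps its hydrogen. At the start the molecule has an aldehyde; at the end it has a ketene and a saturated carbon bearing the amino and hydroxy groups.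

Next I look at `C[C:8](=O)[C:1](O)(O)[CH:11]=[O:7]>>C[C:8](=O)[O:7][CH:11]=[C:1](O)O`, the second reaction, and go through its named atoms the same way. C8 is the carbonyl carbon of an acetyl group: it bears a methyl group and a carbonyl oxygen, and it is joined to C1. C1 is a saturated carbon with two hydroxy groups. It is bonded to C8 on one side and to C11 on the other. C11 is an aldehyde carbon with one hydrogen. O7 is the aldehyde oxygen, double-bonded to C11. The molecule has a carbonyl on each side of C1.

Across the arrow the acetyl group stands on O7. O7 now links C8 to C11. C11 and C1 share a double bond, and C1 still bears both hydroxy groups. The changes again. C8-O7 forms. C1-C8 breaks. C1-C11 rises to a double bond. C11-O7 drops to a single bond. The acetyl group has crossed from C1 to O7, from one end of the three-atom stretch C1, C11, O7 to the other. The methyl group stays on C8. C11 keeps its hydrogen. At the end the molecule has an ester group in place of the aldehyde, and an alkene carbon, C1, bearing two hydroxy groups.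

Now I line the two up. Both drawings show the same kind of walk: a group leaves one end of a three-atom stretch and arrives at the other, while a double bond moves one place along. In each, the reacting atoms form a ring of four atoms at the transition state. For the first reaction those atoms are C2, C9, C10 and H10. For the second reaction they are C1, C11, O7 and C8. The differences are plain too. The walker in the first reaction is a hydrogen; the walker in the second reaction is the carbonyl carbon of an acetyl group, with its methyl group and oxygen carried along. The first reactant carries an amino group, and the second reactant has no nitrogen at all. The stretch in the first reaction is all carbon; the stretch in the second reaction ends in oxygen. The first product has a ketene and the second has an ester group.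

Laying the first drawing beside the second, I note that in the first reaction a hydrogen is among the atoms whose bonds form or break, in the second reaction none is; both start from one molecule and end as one; the two are paired because their electronic barriers lie within 5.0 kcal/mol, their heavy atoms within three, they share no molecule and are not of one class.

Back in the drawings, the hydrogens of the first reaction sit on the amino group, the hydroxy group, C9 and C10. The hydrogens of the second reaction sit on the methyl group, the two hydroxy groups and C11.

All barriers here stand at ωB97M-V/def2-TZVP on geometries from B3LYP-D3(BJ)/def2-SVP in the gas phase; each barrier is counted from the minimum at the reactant end of the path. Temperature 298.15 K; zero-point and thermal terms from a frequency calculation at B3LYP-D3(BJ)/def2-SVP.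

I carry the aldehyde hydrogen across the first chain and the acetyl group across the second stretch, and the calculation gives a saddle point on each path.

The first reaction's barrier in kcal/mol: electronic energy 56.6; with zero-point energy 53.7; enthalpy 53.2; free energy (harmonic, 1 atm) 54.3; free energy (low modes after Grimme, 1 M) 54.3. The barrier of the second reaction, kind by kind, in kcal/mol: 55.8 (electronic energy), 55.4 (with zero-point energy), 54.9 (enthalpy), 56.2 (free energy, harmonic, 1 atm), 55.9 (free energy, low modes after Grimme, 1 M).

A move of the standard state from 1 atm to 1 M changes neither free-energy barrier: one species goes in and one saddle point comes out in each reaction. The low modes' treatment after Grimme moves the first reaction's barrier by about 0.0 and the second's by about -0.2 kcal/mol in the last step, apart from the standard state.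

In electronic energy the two barriers lie within 1.0 kcal/mol of each other; in free energy (low modes after Grimme, 1 M) the second reaction's is the higher by 1.6 kcal/mol. Zero-point energy changes the first reaction's barrier less the second's by -2.5, the step to enthalpy by 0.0, the step to free energy by -0.2 and the last step by +0.3 kcal/mol: -2.4 kcal/mol in all, from +0.8 kcal/mol in electronic energy to -1.6 kcal/mol in free energy (low modes after Grimme, 1 M); a plus raises the first reaction's barrier against the second's. Of the four steps zero-point energy moves the gap most; in 74 of every 100 pairs of this kind (a hydrogen at the changing bonds in one reaction alone; both from one molecule to one) chosen as this one is, computed alike, in which one step leads at all, the same step leads. With zero-point energy the first reaction's barrier changes by -2.9 and the second reaction's by -0.4 kcal/mol: the lower step is the first reaction's.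

C10-H10 breaks at the aldehyde end of the chain, on the carbon that carries the carbonyl oxygen as drawn.

The drawings show five bonds to hydrogen at the start of the first reaction and six at the start of the second. Above 2,500 cm-1 the first reaction has five modes in the reactant and four at the saddle point, the second six and six; in both the first count equals the number of bonds to hydrogen atoms; C10-H10, the one bond to hydrogen that breaks in the first reaction, stands beside one such mode that is missing at its saddle point; the second reaction has no bond to hydrogen that breaks and keeps every such mode. The first reaction's zero-point step has -3.9 from the modes above 2,500 cm-1 and +1.0 kcal/mol from all other modes together, the second's +0.3 and -0.7 kcal/mol: the part of the modes above 2,500 cm-1 is the lower in the first reaction. As in 79 of 100 pairs of this kind, the reaction with a hydrogen among the atoms whose bonds form or break has the lower zero-point step; this share is counted over all pairs of the kind, and asks only which zero-point step is the lower. The modes above 2,500 cm-1 are the stretches of the bonds to hydrogen; in the first reaction the hydrogen whose bond breaks has no such stretch at the saddle point, and that stretch's zero-point energy comes off the barrier; the modes above 2,500 cm-1 put 4.2 kcal/mol between the two zero-point steps, and all other modes together close 1.7 kcal/mol of that gap again.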